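`CC[C:6](C)=[N+:1]=[N-:3].COC(=O)CC[C:2]#[CH:9]`

We have two bonds to make, C6-C9 and N3-C2, and the reaction on the board is `CC[C:6](C)=[N+:1]=[N-:3].COC(=O)CC[C:2]#[CH:9]>>CC[C@@:6]1(C)[N:1]=[N:3][C:2](CCC(=O)OC)=[CH:9]1`. As drawn, from left to right, this step is a 1,3-dipolar cycloaddition of a diazo compound to an alkyne.

Let us read the left side atom by atom. C6 carries a methyl group and an ethyl group and is double-bonded to N1. N1 bears the formal positive charge and is double-bonded to N3, the terminal nitrogen, which bears the formal negative charge. In the other molecule, C2 and C9 are the two ends of the triple bond: C9 holds the terminal hydrogen, and C2 holds a chain of two methylene groups ending in the ester group.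

Now the right side. The product as drawn holds a ring of five atoms. Going round it we meet C6, N1, N3, C2 and C9. C6-N1 drops to a single bond, and C6 now has four single bonds: to the methyl group, the ethyl group, N1 and C9. C9-C2 drops to a double bond, with C9 keeping its hydrogen and C2 keeping its chain. N1 and N3 carry no formal charge on this side. So the terminal carbon of the triple bond ends up joined to C6, and the carbon with the chain ends up joined to N3.

We fix our terms now. Unless something else is named, an energy here is an electronic energy at B3LYP-D3(BJ)/def2-SVP in the gas phase and a barrier is counted from the complex of the two partners. By bond order is meant the Wiberg bond order in the IAO basis.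

Two pairs of atoms carry the story along the path: C6 with C9, and N3 with C2. Where does the transition state lie? The transition state lies at 28% of the stretch of the path in which the bonds change. At that place we look at C6 and C9, and at N3 and C2. 28% of the way along the stretch of the path in which the bonds change, the electronic energy at B3LYP-D3(BJ)/def2-SVP in the gas phase lies 14.3 kcal/mol above the complex of the two partners; C6-C9 measures 2.22 Å (bond order 0.29), N3-C2 measures 2.40 Å (0.22).

How high is this saddle point? The calculation gives a 14.3 kcal/mol barrier at B3LYP-D3(BJ)/def2-SVP in the gas phase, in electronic energy, above the complex of the two partners. Right beside it stands a 15.6 kcal/mol barrier at ωB97M-V/def2-TZVP//B3LYP-D3(BJ)/def2-SVP in the gas phase, in electronic energy, above the complex of the two partners.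

How far have C6-C9 and N3-C2 come by the transition state? Early or late is judged here by the bond orders: on average the two forming bonds have come 25% of their way at the transition state (early under 40%, late over 60%), which makes it early; the place on the way, in per cent of the stretch, is a second measure. Along the path the bonds change in one stage.

What do C6-C9 and N3-C2 look like on the other side of the barrier? 97% of the way along the stretch of the path in which the bonds change, the electronic energy at B3LYP-D3(BJ)/def2-SVP in the gas phase lies 42.0 kcal/mol below the complex of the two partners; C6-C9 measures 1.55 Å (bond order 0.98), N3-C2 measures 1.60 Å (0.95). At 97% of that stretch the path is not yet at its end: the energy there lies 8.2 kcal/mol above the minimum at the product end of the path. For the whole step we have a reaction energy of -50.2 kcal/mol at B3LYP-D3(BJ)/def2-SVP in the gas phase, in electronic energy, between the minima at the two ends of the path.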